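`CNC[C:2](N)=[O:4].[H][H]`

The ring of this step: at the saddle point the reacting atoms C2, O4, Ha and Hb form a ring of four atoms, in the reaction drawn as `CNC[C:2](N)=[O:4].[H][H]>>CNC[CH:2](N)[OH:4]`. A class here gathers steps in which the same bonds change; in this step a carbon-hydrogen bond forms, a hydrogen-oxygen bond forms, a hydrogen-hydrogen bond breaks and a carbon-oxygen double bond becomes a single bond; its fellow members are steps that start from two molecules, from a public data set, recomputed here. Of a structure only the changing bonds, and which of them have an atom in common, decide on membership; 9 non-hydrogen atoms is the largest member's size. One reactant, `CNC[C:2](N)=[O:4]`, is a primary amide. C2 is its carbonyl carbon, and O4 is the carbonyl oxygen, bonded to C2 and to nothing else. Besides O4, C2 carries an amino group and a methylene carbon. That methylene carbon is joined to the nitrogen of a methylamino group. The other reactant, `[H][H]`, is molecular hydrogen: Ha and Hb, joined by a single bond. Two molecules go in and one comes out. Ha-Hb breaks, and its two atoms go to the two ends of the carbonyl group. Hb goes to carbon, where C2-Hb is a new bond. Ha goes to oxygen, where O4-Ha is a new bond. C2-O4 drops to a single bond. In the product, `CNC[CH:2](N)[OH:4]`, C2 now bears four groups: Hb, a hydroxyl group made of O4 and Ha, the amino group and the methylene carbon. Measured from the separated molecules, the two barriers share one level, B3LYP-D3(BJ)/def2-SVP in the gas phase, which also gave geometries and harmonic frequencies; in this class two molecules meet at the saddle point. Vibrations keep half a quantum each even at absolute zero: the zero-point energy; its change on the way to the saddle point goes into the barrier. This step has an electronic barrier of 61.4 kcal/mol; with zero-point energy it stands at 63.2 kcal/mol: a correction of +1.8 kcal/mol. The class is counted over 44 steps: their median correction is +1.8 kcal/mol, and four in five of them fall between +1.1 kcal/mol and +3.0 kcal/mol; the step told here lies inside that range. With 1.8 kcal/mol added, the electronic barrier met the barrier with zero-point energy within 1.2 kcal/mol in at least four of five counted steps; the same serves for a further step of the class. 61.4 kcal/mol plus 1.8 kcal/mol makes 63.2 kcal/mol; computed: 63.2 kcal/mol; the gap, 0.0 kcal/mol, lies inside the margin.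

How often such an estimate holds was counted on some computed cases of the class; for further cases it may hold less often.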